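`C[C:1](Cl)=[C:8]=O.CCC[CH:6]=[O:7]>>CCC[C@@H:6]1[C@@:1](C)(Cl)[C:8](=O)[O:7]1`

`C[C:1](Cl)=[C:8]=O.FC(F)[CH:6]=[O:7]>>C[C@@:1]1(Cl)[C:8](=O)[O:7][C@H:6]1C(F)F`

One class holds both reactions shown: taken from left to right as drawn, either one is a [2+2] cycloaddition of a ketene with a carbonyl compound to a beta-lactone.

Both reactions begin from the same ketene on the left-hand side: C1 carries a methyl group and a chlorine atom and is double-bonded to C8, which in turn is double-bonded to an oxygen atom. Its partner in each case is an aldehyde, in which C6 bears one hydrogen atom and is double-bonded to O7. Each right-hand side is a single molecule, a beta-lactone with a four-membered ring. That ring runs from C1 through C8 and O7 to C6 and closes back on C1. Two bonds form, the same two in both members: C1-C6 joins the substituted end of the ketene to the aldehyde carbon, and C8-O7 joins the central ketene carbon to the aldehyde oxygen. Of the double bonds on the left-hand side, C1-C8 drops to a single bond and C6-O7 drops to a single bond. The one group that differs stands on C6: a propyl group in the propyl member, a difluoromethyl group in the difluoromethyl member. It sits directly on an atom whose bonds change: on the left-hand side on the aldehyde carbon, on the right-hand side on the ring carbon between C1 and O7.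

A reaction energy is, for both members, the difference between the separate, relaxed molecules of the two sides, left-hand side subtracted from right-hand side; at neither level is a structure relaxed again: reactants and products stand as optimised at B3LYP-D3(BJ)/def2-SVP; the four reaction energies are electronic energies, computed for the gas phase; lower means more negative or less positive, and a lower member is named only where the two differ by more than 1.0 kcal/mol.

The reaction energies at M06-2X/def2-TZVP are -37.4 kcal/mol (the propyl member) and -40.6 kcal/mol (the difluoromethyl member); the two differ by 3.2 kcal/mol, with the difluoromethyl member the lower.

Taken at ωB97M-V/def2-TZVP, the reaction energy is -39.4 kcal/mol in the propyl member's case and -42.1 kcal/mol in the difluoromethyl member's: the difluoromethyl member is lower in reaction energy by 2.7 kcal/mol.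

The difference, the difluoromethyl member's reaction energy less the propyl member's, is itself a reaction energy: that of a formal exchange, the difluoromethyl member's reaction run forwards and the propyl member's run backwards.

The step from M06-2X/def2-TZVP to ωB97M-V/def2-TZVP changes the reaction energy of the propyl member by -2.0 kcal/mol and that of the difluoromethyl member by -1.5 kcal/mol; that takes the difference from -3.2 kcal/mol to -2.7 kcal/mol: a change of 0.5 kcal/mol.

For 461 counted pairs from 357 reactions of the class, a reaction energy shifts by 1.6 kcal/mol in the median, a difference by 0.3 kcal/mol (sizes only); eight in ten differences change by 0.5 kcal/mol at most; for the 388 pairs that can be ranked at M06-2X/def2-TZVP, the ranking at ωB97M-V/def2-TZVP is the same in 384, reversed in none and too close to call in 4; this pair was itself counted for the class.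

Given a further pair from this class, the difference at ωB97M-V/def2-TZVP can be put equal to the one at M06-2X/def2-TZVP, a rule that is off by 0.5 kcal/mol or less eight times out of ten; of the 388 ranked pairs the ranking survives in 384; one reaction energy alone shifts by 1.6 kcal/mol in the median, at least double the 0.3 kcal/mol of a difference; the 0.5 kcal/mol reflects how the differences scatter, not how accurate either level is.

For this pair the rule is off by 0.5 kcal/mol, a miss within the 0.5 kcal/mol that covers eight pairs in ten; the ranking is the same both times: the difluoromethyl member lies lower at M06-2X/def2-TZVP and at ωB97M-V/def2-TZVP.

How often such an estimate holds was counted on some computed cases of the class; for further cases it may hold less often.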